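`Cl[C:3][CH2:6]C1CCC1`

The bonds to settle are H6-C3, which has to be made, and H6-C6, which has to be broken, while C6-C3 changes its order, all in `Cl[C:3][CH2:6]C1CCC1>>Cl/[CH:3]=[CH:6]/C1CCC1`. The step drawn here, read from left to right, is a 1,2-shift of hydrogen in a singlet carbene. There is one molecule on each side, with no partner and no formal charge, and the two sides are isomers. In the reactant, `Cl[C:3][CH2:6]C1CCC1`, C3 is the carbene carbon: it has two neighbours, a chlorine atom and C6, and it carries no hydrogen. C6 is a saturated carbon with four neighbours: C3, the named hydrogen H6, another hydrogen that bears no label, and a cyclobutane ring, joined through one ring carbon. That ring has four carbons, all saturated, and it carries nothing apart from C6. C3 and C6 are directly bonded, and H6 passes between these two neighbours. H6-C6 breaks, H6-C3 forms, and C6-C3 rises to a double bond. The chlorine atom stays on C3, the ring stays on C6, and none of the ring's bonds is touched. The product, `Cl/[CH:3]=[CH:6]/C1CCC1`, is new in its carbon-carbon double bond between C3 and C6: C3 now bears chlorine and the former H6, C6 bears the unnamed hydrogen and the ring, and the drawing sets chlorine and ring trans across the double bond. Gas phase, electronic energies, barriers from the reactant at its lowest located minimum; the geometries come from B3LYP-D3(BJ)/def2-SVP. At B3LYP/def2-SVP this step's barrier is 9.5 kcal/mol, at B3LYP-D3(BJ)/def2-SVP 10.4 kcal/mol: a move by +0.9 kcal/mol. Eight of ten of the 117 steps of its class computed alike show a move between 0.0 kcal/mol and +1.3 kcal/mol, with a median of +0.3 kcal/mol: this step lies inside that span. A small median move, +0.3 kcal/mol: what counts on a next step of this class computed alike is the allowance, 1.0 kcal/mol around the barrier at B3LYP/def2-SVP with the median added: it held in eight of ten or more of these steps. This step's own sum, 9.8 kcal/mol, misses its barrier at B3LYP-D3(BJ)/def2-SVP by 0.6 kcal/mol: within the allowance; taken as it is, the barrier at B3LYP/def2-SVP misses that at B3LYP-D3(BJ)/def2-SVP by 0.9 kcal/mol; this step is itself among the 117 steps counted.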